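On the left of `O=[N+]([O-])[C:6]1=[CH:1]CCC1.CC(C)[C:3](=[O:5])[O:4][OH:2]>>O=[N+]([O-])[C@:6]12CCC[C@H:1]1[O:2]2.CC(C)[C:3]([OH:5])=[O:4]`, C6 of the alkene carries a nitro group and a ring methylene, and its partner C1 carries one hydrogen and a ring methylene. The step drawn here, read from left to right, is an epoxidation of an alkene by a peracid (the Prilezhaev reaction). The alkene is nitrocyclopentene, a five-membered carbon ring with its double bond in the ring. The other reactant is peroxyisobutyric acid, the peracid: C3 bears an isopropyl group, a doubly bonded O5 and a singly bonded O4, O4 is joined to O2, and O2 carries H2. Two molecules stand on the right. One is an epoxide, a three-membered ring of two carbons and one oxygen, fused to the five-membered carbon ring. The other is isobutyric acid. In the epoxide O2 bridges C6 and C1: C6-O2 and C1-O2 are new bonds, and C6-C1 drops to a single bond. C6 now bears the nitro group and O2 and has no hydrogen, whereas C1 bears O2 and one hydrogen. O2 passes from O4 to these two carbons, and O2-O4 breaks. H2 passes from O2 to O5: O2-H2 breaks and H2-O5 forms. In the acid, C3-O5 drops to a single bond, with O5 now the hydroxyl oxygen carrying the former H2, and O4-C3 rises to a double bond, with O4 now the carbonyl oxygen. The comparison is of electronic energies in the gas phase; reaction energies are differences between the separate, relaxed molecules of the two sides; the geometries come from B3LYP-D3(BJ)/def2-SVP and stay the same at both levels. For this step the calculation gives a reaction energy of -49.2 kcal/mol at B3LYP-D3(BJ)/def2-SVP and of -45.2 kcal/mol at B3LYP-D3(BJ)/def2-TZVP: a shift of +4.0 kcal/mol. Over 503 counted steps of this class, the shift has its median at +2.8 kcal/mol; +2.3 kcal/mol to +3.4 kcal/mol holds eight of ten; among those counted, this step lies over that span. As to a further step of the class, add 2.8 kcal/mol to the value at B3LYP-D3(BJ)/def2-SVP, and the result estimates its reaction energy at B3LYP-D3(BJ)/def2-TZVP; the margin is 0.6 kcal/mol, as far as that span reaches from the median; that margin is on the change of level alone. This step by the rule: -49.2 kcal/mol plus 2.8 kcal/mol comes to -46.4 kcal/mol; at B3LYP-D3(BJ)/def2-TZVP the calculation gives -45.2 kcal/mol; the difference, 1.2 kcal/mol, is outside the margin.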